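What happens, bond by bond, in the step `C[C:3](C)([CH2:2]C(F)(F)F)[N+:5](=[O:6])[O-:7]>>C[C:3](C)=[CH:2]C(F)(F)F.[N:5](=[O:6])[OH:7]`, and what does it cost?

H2-O7 has to form, while H2-C2 and C3-N5 have to break. H2 thus moves from C2 to O7, and the nitrogen N5 leaves C3 and takes O6 and O7 with it. In the same step C2-C3 rises to a double bond. As drawn, from left to right, this step is a five-centre loss of nitrous acid from a nitroalkane. C2 carries the trifluoromethyl group and H2; C3 carries two methyl groups and the nitrogen N5, which bears a formal positive charge, with a formal negative charge on O7.

The charges are IAO charges and the bond orders are of Wiberg's kind, in the IAO basis, at B3LYP-D3(BJ)/def2-SVP.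

How much do the breaking bonds stretch on the way to the transition state? The reactant end of the path has H2-C2 measuring 1.10 Å at the reactant end of the path and C3-N5 measuring 1.56 Å. In the optimised saddle point, which has a single imaginary frequency of 1427i cm-1, the calculation finds H2-O7 at 1.21 Å and H2-C2 at 1.43 Å and C3-N5 at 2.18 Å at the transition state.

How far has each bond to H2 come? H2-O7 has covered 59% of the way to its product bond order, and H2-C2 has covered 60% of the way to its product bond order. H2-C2 and H2-O7 are about equally far along at the transition state. And the bond to the nitrogen? C3-N5 has covered 70% of the way to its product bond order at the transition state.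

What has become of the bonds next to these three? The transition state shows a C2-C3 bond order of 1.34, an N5-O7 bond order of 1.31 and an N5-O6 bond order of 1.71.

Where on the path does the saddle point lie? The three forming and breaking bonds have made 63% of their change in bond order on average, and the saddle point is late. The path runs in one stage.

What charge does the travelling hydrogen carry? The calculation sets H2 with a charge of 0.18 e at the reactant end of the path beside H2 with a charge of 0.29 e at the transition state. At the departing nitrogen, the corresponding pair is N5 with a charge of 0.54 e at the reactant end of the path and N5 with a charge of 0.30 e at the transition state.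

How high is the climb, and where does the step end? The setting, unless another is named: free energy (harmonic, 1 M), ωB97M-V/def2-TZVP//B3LYP-D3(BJ)/def2-SVP, the gas phase, with a barrier measured from the reactant at its lowest located minimum. The calculation gives this step a 38.7 kcal/mol barrier at ωB97M-V/def2-TZVP//B3LYP-D3(BJ)/def2-SVP in the gas phase, in free energy (harmonic, 1 M), above the reactant at its lowest located minimum. The computed end of the step is a reaction energy of 5.7 kcal/mol at ωB97M-V/def2-TZVP//B3LYP-D3(BJ)/def2-SVP in the gas phase, in free energy (harmonic, 1 M), between the separate, relaxed molecules of the two sides.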